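The drawn structures set the question: `c1c([nH]c(n([C@@H]2O[C@@H:9]([C@H]([C@H]2O)C#N)CO)c1)=O)=O.[N:2]1(C(=O)c2ccccc2C1=O)[O:7]>>O=c1n(ccc(=O)[nH]1)[C@H]1[C@H](O)[C@H](C#N)[C:9](O1)CO.c1cc2C(=O)[N:2]([OH:7])C(c2cc1)=O`. As drawn, the step is a hydrogen atom transfer to the phthalimide N-oxyl radical. The substrate carries a five-membered ring of four carbons and one oxygen, with a uracil ring on one ring carbon, a hydroxyl group on the next and a cyano group on the one after that. C9 is bonded to the ring oxygen, to the cyano-bearing ring carbon and to the hydroxymethyl group, and it bears H9. The phthalimide oxyl carries its radical oxygen, O7, on the imide nitrogen N2, which stands between two carbonyl groups. Between the two sides C9-H9 breaks and H9-O7 forms. In the product O7 bears the former H9, and C9 is drawn as a radical centre.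

The forecaster was given the structures, the changing bonds, the method and what was asked, and no number. One would expect the electrophilic oxyl to remove H9 from C9. The forecaster reasoned that a lone pair of the ring oxygen would weaken C9-H9. Partial positive charge should build on C9 at the transition state, and the forecaster thought the cyano group would destabilise it. The hydroxymethyl oxygen and the ring hydroxyl were thought to withdraw electrons as well. The forecaster judged that the five-membered ring would let C9 flatten fairly well. The forecaster assumed that binding between the two partners would persist only partly at the saddle point, and that this loss would add to the barrier. The forecaster expected C9-H9 to be stretched substantially at the saddle point. H9-O7 should stay longer there than a finished oxygen-hydrogen bond.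

Values are gas-phase electronic energy, measured from the partners' complex. OrbMol v2 (a neural network potential) supplied both geometries and energies. The potential mimics ωB97M-V/def2-TZVPD. A small network taught on related steps at the potential's target DFT level corrected the electronic energies. For the step as a whole the computation gives a reaction energy that comes to 13.3 kcal/mol, from one end of the path to the other, where the products lie together as one complex. The height of the step comes out as a 23.8 kcal/mol barrier. The blind guess of 16.0 kcal/mol for the barrier proved 7.8 kcal/mol too low. The start is one located arrangement of the partners, in one conformer, which need not be the lowest.

Around the nitrogen-oxygen link of the imide, the optimised structures have N2-O7 of length 1.25 Å at the reactant end, N2-O7 measuring 1.32 Å in the transition structure and N2-O7 measuring 1.36 Å at the product end. The breaking bond appears with C9-H9 measuring 1.09 Å at the start of the path and C9-H9 measuring 1.34 Å in the transition structure. The forecast of 1.32 Å for C9-H9 came out 0.02 Å too short. The forming bond appears with H9-O7 measuring 0.98 Å at the path's end and H9-O7 measuring 1.21 Å in the transition structure. The forecast of 1.20 Å for H9-O7 lay 0.01 Å too short. Electronic energies contain no zero-point energy, and a hydrogen moves in this step. The drawing leaves out a hydrogen bond from a hydroxyl hydrogen that stays on its atom to a carbonyl oxygen (two bonds from N2), present at all three points.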